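The forecaster had before it the drawn structures, the bonds that change and the question asked; it had no energy, no distance and no bond order from the calculation. The reactant `[H]/[N:4]=[N+:3]1\[N-:9][CH2:8][NH+:1]=[C:5]1[CH2-]` is a five-membered ring made of N3, N9, C8, N1 and C5. As drawn it bears four formal charges: positive on N3 and on N1, negative on N9 and on the exocyclic methylene carbon attached to C5. N3 also carries the exocyclic imino nitrogen N4. The products `[H]/[N:4]=[N:3]\[N:9]=[CH2:8]` and `C=[C:5]=[NH:1]` are drawn without formal charges. To get from one side to the other, two ring bonds break, N3-C5 and C8-N1. The chain of N4, N3, N9 and C8 leaves as one fragment. C5 and N1 leave as the other, along with the methylene carbon.

From this the forecaster reasoned that a ring drawn with separated charges should lie high in energy. It expected the split into two uncharged molecules to release energy, and it concluded that the barrier should be low for a ring opening of this kind. On the geometry, the forecaster pictured the exocyclic carbanion pushing its electron pair toward C5 and expelling N3. It therefore expected N3-C5 to be stretched further than C8-N1 at the saddle point. The forecaster thought that N9 would then build its double bond to C8 while N1 took up the electron pair. Because it assumed a fragmentation that releases energy, it guessed that the transition state would sit in the middle of the path.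

The geometry comes before the energies. In the optimised reactant the ring shows an N3-C5 distance of 1.47 Å at the reactant end of the path and a C8-N1 distance of 1.46 Å. The saddle point, in which the reacting atoms form a ring of five atoms, has a single imaginary frequency of 384i cm-1. There the calculation finds an N3-C5 distance of 2.10 Å at the transition state. The forecast of 2.15 Å for N3-C5 is 0.05 Å longer than the calculated value and counts as a hit. The other breaking bond is found with a C8-N1 distance of 2.12 Å. For this second distance, the forecast of 1.95 Å for C8-N1 is 0.17 Å shorter than the calculated value. Set side by side, N3-C5 at the transition state, 2.10 Å, and C8-N1, 2.12 Å, are about the same. The motion along the imaginary mode is divided between them as follows: of the stretching of the two breaking bonds in the imaginary mode, N3-C5 makes up 31%, and of the stretching of the two breaking bonds in the imaginary mode, C8-N1 makes up 69%.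

How far the bonding has changed at this point is a separate question from the distances, and it needs a convention: charges are IAO charges and bond orders are Wiberg bond orders in the IAO basis, at B3LYP-D3(BJ)/def2-SVP. The two breaking bonds retain an N3-C5 bond order of 0.29 at the transition state and a C8-N1 bond order of 0.34. Among the bonds that stay, the computed structure has an N1-C5 bond order of 1.69, a C8-N9 bond order of 1.54 and an N3-N4 bond order of 1.77. Expressed as progress, N3-C5 has covered 69% of the way to its product bond order, and C8-N1 has covered 66% of the way to its product bond order. On average the two breaking bonds stand at 68% of their change in bond order. As to the course of the path, along the path the bonds change in one stage. On the place of the saddle point along it, the blind forecast that the transition state would be central does not hold: the saddle point is late.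

The energies remain. Throughout, energies are given in electronic energy at ωB97M-V/def2-TZVP//B3LYP-D3(BJ)/def2-SVP in the gas phase, unless something else is named, and a barrier is counted from the minimum at the reactant end of the path. Between the two ends the calculation gives a 23.5 kcal/mol reaction energy in electronic energy between the minima at the two ends of the path at ωB97M-V/def2-TZVP//B3LYP-D3(BJ)/def2-SVP in the gas phase. At this level and between these minima the split is uphill, so the forecaster's guess that it would release energy does not hold. For the climb to the saddle point, two other functionals were applied to the same geometries, one yielding a barrier of 47.4 kcal/mol in electronic energy above the minimum at the reactant end of the path at B3LYP-D3(BJ)/def2-SVP in the gas phase. The second returns a barrier of 50.0 kcal/mol in electronic energy above the minimum at the reactant end of the path at M06-2X/def2-TZVP//B3LYP-D3(BJ)/def2-SVP in the gas phase. The reference treatment arrives at a barrier of 49.7 kcal/mol in electronic energy above the minimum at the reactant end of the path at ωB97M-V/def2-TZVP//B3LYP-D3(BJ)/def2-SVP in the gas phase. The blind forecast of 17.0 kcal/mol for the barrier in electronic energy above the minimum at the reactant end of the path at ωB97M-V/def2-TZVP//B3LYP-D3(BJ)/def2-SVP in the gas phase lies 32.7 kcal/mol under the calculated value.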